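`c1ccc([N+:8](=[CH2:6])[O-:4])cc1.C1C[CH:1]=[CH:2]1>>c1ccc([N:8]2[CH2:6][C@H:2]3CC[C@H:1]3[O:4]2)cc1`

`C1CC1[N+:8](=[CH2:6])[O-:4].C1C[CH:1]=[CH:2]1>>C1CC1[N:8]1[CH2:6][C@@H:2]2CC[C@@H:1]2[O:4]1`

The two reactions shown share their class: either one, taken from left to right as drawn, is a 1,3-dipolar cycloaddition of a nitrone to an alkene.

The phenyl member and the cyclopropyl member share one alkene, `[CH:1]1=[CH:2]CC1`, a four-membered carbon ring whose double bond joins C1 and C2. On the left-hand side of each reaction it stands beside a nitrone, in which N8 has a double bond to the methylene carbon C6, a single bond to O4 and a formal positive charge, while O4 has the formal negative charge. The right-hand side of each reaction holds one neutral molecule with two fused rings: a five-membered ring of N8, C6, C2, C1 and O4, fused to the four-membered ring through C2-C1. Two bonds form, C6-C2 and O4-C1. C6-N8 drops to a single bond, C2-C1 drops to a single bond, and the formal charges on N8 and O4 are gone. The one group that is changed stands on N8: a phenyl ring in the phenyl member, a cyclopropyl ring in the cyclopropyl member. On the left-hand side it sits directly on an atom whose bonds change, and on the right-hand side it sits on that same atom, there a ring nitrogen between C6 and O4.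

The reaction energies compared are electronic ones, for the gas phase; which member has the lower, that is the more negative, reaction energy is said only for differences above 1.0 kcal/mol; the structures of reactants and products were optimised once, at B3LYP-D3(BJ)/def2-SVP, and both levels use them; either member's reaction energy is a difference between the separate, relaxed molecules of the two sides: right-hand side less left-hand side.

At M06-2X/def2-TZVP the phenyl member shows a reaction energy of -45.6 kcal/mol, the cyclopropyl member one of -41.4 kcal/mol; the difference comes to 4.2 kcal/mol, and the lower value belongs to the phenyl member.

Taken at ωB97M-V/def2-TZVP, the reaction energy is -47.0 kcal/mol in the phenyl member's case and -43.7 kcal/mol in the cyclopropyl member's: the phenyl member is lower in reaction energy by 3.3 kcal/mol.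

The difference, the cyclopropyl member's reaction energy less the phenyl member's, is itself a reaction energy: that of a formal exchange, the cyclopropyl member's reaction run forwards and the phenyl member's run backwards.

The step from M06-2X/def2-TZVP to ωB97M-V/def2-TZVP changes the reaction energy of the phenyl member by -1.4 kcal/mol and that of the cyclopropyl member by -2.3 kcal/mol; that takes the difference from +4.2 kcal/mol to +3.3 kcal/mol: a change of 0.9 kcal/mol.

The count for this class covers 534 pairs built from 643 reactions: by size, reaction energies shift by 1.7 kcal/mol in the median and differences change by 0.3 kcal/mol; eight in ten differences change by no more than 0.6 kcal/mol; a lower member can be named at M06-2X/def2-TZVP in 381 pairs: at ωB97M-V/def2-TZVP the same member is lower in 357, the other in none, and the call is too close in 24; this pair was itself counted for the class.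

In the case of one more pair from this class, no correction is applied: the difference at M06-2X/def2-TZVP is taken over at ωB97M-V/def2-TZVP, and eight times out of ten that misses by 0.6 kcal/mol or less; in 357 of the 381 ranked pairs the lower member stays the same; for a single reaction energy the median shift is 1.7 kcal/mol: at least twice a difference's 0.3 kcal/mol; the counts compare one setting with the other and give no verdict on either level.

Carried over unchanged, this pair's difference would be off by 0.9 kcal/mol, outside the 0.6 kcal/mol allowed; and the phenyl member keeps the lower reaction energy from M06-2X/def2-TZVP to ωB97M-V/def2-TZVP.

How often such an estimate holds was counted on some computed cases of the class; for further cases it may hold less often.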